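`Br[C:3]([CH:7]=[CH2:5])=[CH2:8].COC(=O)[C:4](F)=[CH2:2]`

Six carbons make up the ring of reacting atoms at the saddle point: C5, C7, C3 and C8 come from the diene `[CH2:5]=[CH:7][C:3](=[CH2:8])Br`, and C2 and C4 come from the alkene `[CH2:2]=[C:4](F)C(=O)OC`. In the diene, bromine stands on C3. In the alkene, C4 bears both the fluorine and the methyl ester group, while C2 is a plain methylene end.

Which bonds have to change to reach `COC(=O)[C@:4]1(F)[CH2:2][CH2:5][CH:7]=[C:3](Br)[CH2:8]1`? C5-C2 forms and C8-C4 forms, and these two new bonds join the ends of the diene to the two alkene carbons. C5-C7, C3-C8 and C2-C4 each drop to a single bond. C7-C3 rises to a double bond, so the product keeps one double bond, with the bromine still on C3.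

What shape does the saddle point take? The diene is s-cis and the approach is endo. The saddle point and the minima on both sides were optimised at B3LYP-D3(BJ)/def2-SVP, and each of the remaining levels is a single point on those structures.

How high is the barrier, and what does each level make of the same step? A convention comes before any value: energies are given in electronic energy at B3LYP-D3(BJ)/def2-SVP in the gas phase, unless something else is named, and a barrier is counted from the separated molecules.

The barriers come next, level by level: keeping the structures of the saddle point and of the minima on both sides as B3LYP-D3(BJ)/def2-SVP gave them, the barrier in electronic energy above the separated molecules in the gas phase is 11.2 kcal/mol at B3LYP-D3(BJ)/def2-SVP, 13.1 kcal/mol at PBE0-D3(BJ)/def2-TZVP, 18.8 kcal/mol at ωB97M-V/def2-TZVP and 15.8 kcal/mol at ωB97X-D/def2-SVP.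

How much energy is set free once the two new bonds are closed? At the geometry's own level the answer is a reaction energy of -49.1 kcal/mol in electronic energy between the separate, relaxed molecules of the two sides at B3LYP-D3(BJ)/def2-SVP in the gas phase. The next level yields a reaction energy of -52.1 kcal/mol in electronic energy between the separate, relaxed molecules of the two sides at PBE0-D3(BJ)/def2-TZVP//B3LYP-D3(BJ)/def2-SVP in the gas phase. Then comes a reaction energy of -50.0 kcal/mol in electronic energy between the separate, relaxed molecules of the two sides at ωB97M-V/def2-TZVP//B3LYP-D3(BJ)/def2-SVP in the gas phase. The fourth level has a reaction energy of -56.3 kcal/mol in electronic energy between the separate, relaxed molecules of the two sides at ωB97X-D/def2-SVP//B3LYP-D3(BJ)/def2-SVP in the gas phase.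

By how much does each barrier differ from that of the geometry's own level? Set against B3LYP-D3(BJ)/def2-SVP, PBE0-D3(BJ)/def2-TZVP//B3LYP-D3(BJ)/def2-SVP raises the barrier, counted from the separated molecules, by 1.9 kcal/mol, both in electronic energy in the gas phase. Set against B3LYP-D3(BJ)/def2-SVP, ωB97M-V/def2-TZVP//B3LYP-D3(BJ)/def2-SVP raises the barrier, counted from the separated molecules, by 7.5 kcal/mol, both in electronic energy in the gas phase. Set against B3LYP-D3(BJ)/def2-SVP, ωB97X-D/def2-SVP//B3LYP-D3(BJ)/def2-SVP raises the barrier, counted from the separated molecules, by 4.6 kcal/mol, both in electronic energy in the gas phase.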